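On seeing `Clc1cccc(-c2cccc[n:5]2)c1.C[C:3](=[O:8])[O:2][OH:4]>>Clc1cccc(-c2cccc[n+:5]2[O-:4])c1.C[C:3]([OH:8])=[O:2]`, the forecaster reasoned that the lone pair on N5 would attack O4. The step drawn here, read from left to right, is an oxidation of a pyridine at nitrogen to its N-oxide by a peracid. Partner A is `Clc1cccc(-c2cccc[n:5]2)c1`, which bears N5, and partner B is `C[C:3](=[O:8])[O:2][OH:4]`, which bears O2, C3, O4, O8 and H4.

Before anything is estimated, the drawing has to be read. In partner A, N5 stands in the pyridine ring, and the carbon next to it carries a chlorine-bearing phenyl ring. In partner B, C3 bears a methyl group and is double-bonded to O8 and single-bonded to O2. O2 is joined to O4, which carries H4. The drawing demands four changes: N5-O4 forms, H4-O8 forms, O4-H4 breaks and O4-O2 breaks. Then O2-C3 rises to a double bond and C3-O8 drops to a single bond.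

The forecaster expected O4-O2 to break under the attack on O4. It reasoned that H4 would shift to O8 in the same motion. The forecaster thought the ring beside N5 would make the nitrogen a weaker nucleophile and would stand in the way of partner B. Both effects should push the barrier upward. The forecaster argued that the weak oxygen-oxygen bond and the cyclic arrangement of the hydrogen shift would pull the other way. The forecaster concluded that this balance would fix the barrier above the complex at a definite figure. The forecaster pictured N5-O4 as long but clearly forming at the transition state, and it pictured O4-O2 as stretched past its normal length. The forecaster thought bond making and bond breaking would advance to comparable degrees, and it thought the hydrogen shift would be only beginning. It concluded that the transition state should sit near the middle of the path.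

What has to be known now comes one thing at a time, and the shape of the path comes first. Does it stop at an intermediate? Along the path the bonds change in one stage. What motion carries the system across the saddle point? The calculation locates that point with a single imaginary frequency of 413i cm-1, and N5-O4 makes up 44% of the stretching of the four forming and breaking bonds in the imaginary mode. O4-O2 makes up 47% of the stretching of the four forming and breaking bonds in the imaginary mode. For the hydrogen, H4-O8 makes up 7% of the stretching of the four forming and breaking bonds in the imaginary mode and O4-H4 makes up 1% of the stretching of the four forming and breaking bonds in the imaginary mode.

How long is the forming bond between nitrogen and oxygen? The optimised structures have N5-O4 measuring 1.29 Å at the product end of the path and N5-O4 measuring 1.81 Å at the transition state. The forecast of 1.95 Å for N5-O4 proved 0.14 Å too long, which counts as a hit. The next length to settle belongs to the oxygen-oxygen bond. Here the structures have O4-O2 measuring 1.43 Å at the reactant end of the path and O4-O2 measuring 1.92 Å at the transition state. The forecast of 1.85 Å for O4-O2 proved 0.07 Å too short, which counts as a hit. And where does H4 stand? The reactant end has O4-H4 measuring 1.00 Å at the reactant end of the path, and the transition state has O4-H4 measuring 1.02 Å at the transition state beside H4-O8 measuring 1.57 Å.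

Has charge crossed between the two molecules? Here by bond order is meant the Wiberg bond order in the IAO basis, by charge the IAO charge, at B3LYP-D3(BJ)/def2-SVP. Partner A has given up 0.45 e of charge at the transition state, and partner B has taken up 0.45 e of charge at the transition state. Which atoms show it? The nitrogen carries -0.25 e on N5 at the reactant end of the path and -0.04 e on N5 at the transition state. On the departing oxygen the calculation has -0.18 e on O2 at the reactant end of the path and -0.41 e on O2 at the transition state.

Any height needs its convention stated: unless the sentence names something else, read every energy as electronic energy at ωB97M-V/def2-TZVP on geometries from B3LYP-D3(BJ)/def2-SVP in the gas phase and every barrier as measured from the complex of the two partners. How high is the climb, and how far does the answer hang on the method? One set of structures, the saddle point and the minima on both sides as optimised at B3LYP-D3(BJ)/def2-SVP, gives a barrier in electronic energy above the complex of the two partners in the gas phase of 24.8 kcal/mol at B3LYP-D3(BJ)/def2-SVP, 21.4 kcal/mol at B3LYP/6-31G(d), 23.7 kcal/mol at B3LYP-D3(BJ)/6-31G(d), 31.2 kcal/mol at ωB97X-D/6-311+G(d,p) and 32.5 kcal/mol at ωB97M-V/def2-TZVP. The blind forecast of 17.0 kcal/mol for the barrier in electronic energy above the complex of the two partners at ωB97M-V/def2-TZVP//B3LYP-D3(BJ)/def2-SVP in the gas phase proved 15.5 kcal/mol too low. What separates the two ends? The path closes with a reaction energy of -26.3 kcal/mol between the minima at the two ends of the path, in electronic energy at ωB97M-V/def2-TZVP//B3LYP-D3(BJ)/def2-SVP in the gas phase.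

One question remains: where on the path does the saddle point stand? The structure there carries a bond order of 0.51 for N5-O4 at the transition state and a bond order of 0.43 for O4-O2. Around the hydrogen it carries a bond order of 0.68 for O4-H4 and a bond order of 0.18 for H4-O8. Set against the two ends of the path, N5-O4 has made 39% of its change in bond order, and O4-O2 has made 56% of its change in bond order. For the hydrogen, H4-O8 has made 26% of its change in bond order, and O4-H4 has made 8% of its change in bond order. Along the path H4-O8 and O4-H4 change together. Along the path H4-O8 lags behind O4-O2. The four forming and breaking bonds have made 32% of their change in bond order on average at the transition state. The blind forecast that the transition state would be central does not hold: the transition state is early.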